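`CO/[CH:2]=[CH:9]/[CH:7]=[CH2:5].C[C:6](C1CC1)=[S:3]`

The single change sits on C6: the cyclopropyl ring of `C[C:6](=[S:3])C1CC1` is exchanged for the 2-furyl ring of `C[C:6](=[S:3])c1ccco1`. The diene `C=C/C=C/OC` is the same in both reactions, and the methyl group on C6 stays. For the cyclopropyl member the reaction is drawn as `CO/[CH:2]=[CH:9]/[CH:7]=[CH2:5].C[C:6](C1CC1)=[S:3]>>CO[C@H:2]1[CH:9]=[CH:7][CH2:5][S:3][C@@:6]1(C)C1CC1`.

Two bonds form, C2-C6 and C5-S3, and a ring of six atoms closes. C6-S3, C2-C9 and C5-C7 drop to single bonds, and C9-C7 rises to a double bond. The changed group stands directly on C6, an atom that gains a bond. S3 also gains a bond, and it is bonded to C6, one atom away from the group. How high is the barrier with each group? And what happens at the transition state to each new bond, the one at C6 and the one at S3?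

The barrier is the matter to settle to begin with. Unless the sentence names something else, read every energy as electronic energy at ωB97M-V/def2-TZVP on geometries from B3LYP-D3(BJ)/def2-SVP in the gas phase and every barrier as measured from the separated molecules. In the calculation, going from the cyclopropyl member to the 2-furyl member lowers the barrier in electronic energy above the separated molecules at ωB97M-V/def2-TZVP//B3LYP-D3(BJ)/def2-SVP in the gas phase by 4.3 kcal/mol, from 16.1 kcal/mol to 11.8 kcal/mol.

Now each transition state. In both members the reacting atoms form a ring of six atoms, and the shape is endo. C6 carries the changed group. How long is C2-C6 at the two saddle points? C2-C6 at the transition state of the 2-furyl member, 2.50 Å, is longer than that bond at the transition state of the cyclopropyl member, 2.34 Å. How far has that bond come? By bond order is meant the Wiberg bond order in the IAO basis, at B3LYP-D3(BJ)/def2-SVP. On this measure, the share of its change in bond order that C2-C6 has made at the transition state of the cyclopropyl member, 34%, is larger than that at the transition state of the 2-furyl member, 25%.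

How long is the bond at S3, the neighbour of C6? C5-S3 at the transition state of the 2-furyl member, 2.16 Å, is shorter than that bond at the transition state of the cyclopropyl member, 2.28 Å. And how far has it come? The share of its change in bond order that C5-S3 has made at the transition state of the cyclopropyl member, 49%, is smaller than that at the transition state of the 2-furyl member, 58%.

Which of the two new bonds stands further along in the 2-furyl member? At the transition state of the 2-furyl member, C2-C6 is less advanced than C5-S3. Where on the path do the saddle points stand? The transition state is central in both members.

Where does the step end? The cyclopropyl member reaches a reaction energy of -29.6 kcal/mol in electronic energy between the separate, relaxed molecules of the two sides at ωB97M-V/def2-TZVP//B3LYP-D3(BJ)/def2-SVP in the gas phase for the cyclopropyl member. The 2-furyl member reaches a reaction energy of -30.6 kcal/mol in electronic energy between the separate, relaxed molecules of the two sides at ωB97M-V/def2-TZVP//B3LYP-D3(BJ)/def2-SVP in the gas phase for the 2-furyl member.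

The method behind the geometries has barriers of its own: the barrier in electronic energy above the separated molecules at B3LYP-D3(BJ)/def2-SVP in the gas phase for the cyclopropyl member, 9.9 kcal/mol, is higher than that for the 2-furyl member, 5.8 kcal/mol.

Does the barrier go along with a bond distance at the transition state?

In this pair the lower barrier in electronic energy above the separated molecules at ωB97M-V/def2-TZVP//B3LYP-D3(BJ)/def2-SVP in the gas phase goes with the shorter C5-S3 distance at the transition state.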